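`O=[c:5]1[o:6][n:7][c:1]([CH2:9]c2ccc(-c3cccc(F)c3)cc2)[o:8]1`

A: Start with the drawing. The ring has five atoms: C5, O6, N7, C1 and O8. C5 carries a carbonyl oxygen outside the ring and sits between O6 and O8. C1 is doubly bonded to N7, is singly bonded to O8 and holds the methylene carbon C9. C9 is joined to a benzene ring that bears a fluorophenyl group.

B: Show me the step as drawn.

A: It runs `O=[c:5]1[o:6][n:7][c:1]([CH2:9]c2ccc(-c3cccc(F)c3)cc2)[o:8]1>>O=[C:5]=[O:6].Fc1cccc(-c2ccc([CH2:9][N:7]=[C:1]=[O:8])cc2)c1`. As drawn, from left to right, this step is a loss of carbon dioxide from a dioxazolone to an isocyanate (the Lossen type).

B: Which bonds are involved?

A: C9-N7 forms. C9-C1 breaks, N7-O6 breaks and C5-O8 breaks.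

B: What would one look for from the structures alone?

A: The forecaster judged N7-O6 the weakest link. It reasoned that the ring would open as that bond failed and that C5-O8 would lengthen as carbon dioxide departed.

B: And the migration?

A: The forecaster reasoned that electron deficiency on N7 would pull C9 across. It expected C9 to transfer only once N7 had lost O6, so that C9-C1 would break on the far side of the transition state. It expected one barrier over two stages: extrusion of carbon dioxide, then migration. It expected the transition state near the middle of the path, with C9 still largely on C1.

B: And its height?

A: The forecaster guessed a figure from two things. It reasoned that the benzylic group should assist the migration somewhat. It reasoned too that release of a very stable small molecule should make the step strongly exothermic.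

B: On to the calculation, then.

A: The energies and bond orders need their terms. Energies are given in electronic energy at B3LYP-D3(BJ)/def2-SVP in the gas phase, unless something else is named, and a barrier is counted from the minimum at the reactant end of the path. By bond order is meant the Wiberg bond order in the IAO basis.

B: Where does the transition state lie?

A: The transition state lies at 36% of the stretch of the path in which the bonds change.

B: What do C9, N7, O6 and C5 show there?

A: 36% into the stretch of the path in which the bonds change, the electronic energy at B3LYP-D3(BJ)/def2-SVP in the gas phase stands at 37.1 kcal/mol above the minimum at the reactant end of the path; C9-N7 is 2.24 Å long (bond order 0.12), C9-C1 is 1.58 Å long (0.80), N7-O6 is 1.93 Å long (0.35), C5-O8 is 2.16 Å long (0.18).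

B: What of its position by bond order?

A: The blind forecast that the transition state would be central holds: the four forming and breaking bonds have made 45% of their change in bond order at the transition state, on average: by that measure (under 40% early, over 60% late) it is central; where it lies on the way, in per cent of the stretch, is another measure.

B: How high is that saddle?

A: The calculation gives a barrier of 41.7 kcal/mol in electronic energy above the minimum at the reactant end of the path at ωB97M-V/def2-TZVP//B3LYP-D3(BJ)/def2-SVP in the gas phase. The path itself has a barrier of 37.1 kcal/mol in electronic energy above the minimum at the reactant end of the path at B3LYP-D3(BJ)/def2-SVP in the gas phase. The blind forecast of 35.0 kcal/mol for the barrier in electronic energy above the minimum at the reactant end of the path at B3LYP-D3(BJ)/def2-SVP in the gas phase came out 2.1 kcal/mol too low.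

B: Do the bonds change together or one after the other?

A: The blind forecast that C5-O8 would change before C9-C1 along the path holds: along the path C5-O8 changes before C9-C1. Along the path N7-O6 changes before C9-C1. At C9, C9-C1 reaches half of its change at 56% of the stretch of the path in which the bonds change, and C9-N7 reaches half of its change at 67% of that stretch.

B: How many stages does the path have?

A: The blind forecast that the path would run in two stages does not hold: the path has a single stage.

B: What do C9-N7 and C9-C1 look like toward the close of the stretch?

A: 98% into the stretch of the path in which the bonds change, the electronic energy at B3LYP-D3(BJ)/def2-SVP in the gas phase stands at 15.3 kcal/mol below the minimum at the reactant end of the path; C9-N7 is 1.55 Å long (bond order 0.84), C9-C1 is 2.07 Å long (0.08), N7-O6 is 2.85 Å long (0.00), C5-O8 is 2.55 Å long (0.01). The point at 98% of that stretch is not the path's end: its energy stands 28.4 kcal/mol above the minimum at the product end of the path. The step has a reaction energy of -43.7 kcal/mol in electronic energy between the minima at the two ends of the path at B3LYP-D3(BJ)/def2-SVP in the gas phase.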